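Begin at the reactant end of the path, before any bond has started to change. You have two separate molecules in front of you, and the whole step as drawn runs `C/[N+:4]([CH2-:7])=[CH:5]/C#N.C[Se][CH:2]=[CH2:8]>>C[Se][C@H:2]1[C@@H:5](C#N)[N:4](C)[CH2:7][CH2:8]1`. As drawn, from left to right, this step is a 1,3-dipolar cycloaddition of an azomethine ylide to an alkene.

Which molecule is which? The azomethine ylide is `C/[N+:4]([CH2-:7])=[CH:5]/C#N`. Read it atom by atom with me. N4 bears a formal positive charge and is bonded to three carbons: the carbon of a methyl group, the methylene end C7, and C5, to which it is drawn with a double bond. C7 bears the formal negative charge. C5 holds one hydrogen and a cyano group, so the group next to this reacting carbon is the cyano group, and on its other side stands the charged nitrogen.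

Now the partner. The alkene is `C[Se][CH:2]=[CH2:8]`. Its double bond joins C2 and C8. C8 is a bare terminal methylene, with two hydrogens and nothing else. C2 holds one hydrogen and a selenium atom, and that selenium carries a methyl group, so you can call the substituent on C2 a methylseleno group.

What has to happen to get from these two molecules to the product? Two bonds form. C5-C2 is a new bond between the carbon with the cyano group and the carbon with the methylseleno group. C7-C8 is a new bond between the methylene end of the ylide and the terminal methylene of the alkene. Does anything break outright? Nothing does. C2-C8 drops to a single bond, and so does N4-C5.

And where do you end up? Walk round the product, `C[Se][C@H:2]1[C@@H:5](C#N)[N:4](C)[CH2:7][CH2:8]1`: from C2 to C5, on to N4, then C7, then C8, and back to C2. That is a saturated ring of five atoms, with nitrogen as its one atom that is not carbon. N4 carries its methyl group and no formal charge. The cyano group stands on C5 and the methylseleno group on C2, so the two substituents occupy neighbouring ring carbons, and each of these carbons keeps one hydrogen and is a stereocentre as drawn. C7 and C8 are now plain ring methylenes. The transition state between these two ends has the exo shape.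

Energies are electronic, at B3LYP-D3(BJ)/def2-SVP in the gas phase, counted from the complex of the two partners; how far a bond has come means the share made of its change in Wiberg bond order between the path's two ends. 7.0 kcal/mol is the barrier, -43.1 kcal/mol the reaction energy. The saddle point in numbers: C5-C2 2.87 Å (bond order 0.17) and C7-C8 2.21 Å (bond order 0.35). At the saddle point the two forming bonds have come 26% of their way on the mean; its class, 258 steps computed alike, has a median of 27%, with eight of ten from 20% to 30%: this step lies inside that span. Cut in two at their median reaction energy, -43.0 kcal/mol, these steps stand so: the more downhill half has its saddle points at a median of 26%, the other half at 27%: within a point of each other: in this class the two halves do not part; this step is of the more downhill half. From class to class: of the 87 classes computed alike, the third whose median reaction energies are the most downhill (-107.9 kcal/mol to -31.5 kcal/mol) has its classes' saddle points at a median of 27%, the middle third 39%, the third at the uphill end (-9.5 kcal/mol to +39.7 kcal/mol) 51%; this step's class, at -43.0 kcal/mol, is of the first third; for related steps textbooks know this direction, the more downhill the earlier the saddle point, as the Hammond postulate. A next step of this step's class has 7 points to allow for around the class's median: eight of ten or more of its steps keep within that. For steps of this kind the more reliable ωB97M-V/def2-TZVP puts the reaction energy about 9 kcal/mol lower than B3LYP-D3(BJ)/def2-SVP does, which would make it about -52 kcal/mol for this step. At ωB97M-V/def2-TZVP the median reaction energy for this step's class would be about -52 kcal/mol in place of -43.0 kcal/mol.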